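The ring of atoms in which the bonds change has five members at the saddle point, and the reaction as drawn names them: `[CH2:2]=[N+:4]=[N-:5].CC(C)[C:8](C)=[CH2:7]>>CC(C)[C@@:8]1(C)[N:5]=[N:4][CH2:2][CH2:7]1`. Going round, they are C2, N4, N5, C8 and C7.

As drawn, from left to right, this step is a 1,3-dipolar cycloaddition of a diazo compound to an alkene.

What are the two molecules? One, `[CH2:2]=[N+:4]=[N-:5]`, is diazomethane, a chain of three heavy atoms: the carbon C2, the nitrogen N4 and the terminal nitrogen N5. As drawn, C2 is doubly bonded to N4 and N4 is doubly bonded to N5, with a formal positive charge on N4 and a formal negative charge on N5. The other, `[CH2:7]=[C:8](C)C(C)C`, is an alkene with its double bond between C7 and C8.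

What sits on the reacting atoms? C2 bears two hydrogens. N5 bears no substituent. C7 is a methylene end with two hydrogens. C8 bears no hydrogen: it carries a methyl group and an isopropyl group, and the methine carbon of that isopropyl group stands next to C8 and holds two methyl groups.

Which atoms join? Two bonds form. C2-C7 is a new bond between the two methylene carbons. N5-C8 is a new bond between the terminal nitrogen and the carbon that holds the methyl and isopropyl groups.

What becomes of the bonds already there? C2-N4 drops to a single bond, and C7-C8 drops to a single bond. N4-N5 is drawn as a double bond on each side of the arrow. The formal charges on N4 and N5 are gone in the product as drawn.

What does the product look like? The product, `CC(C)[C@:8]1(C)[CH2:7][CH2:2][N:4]=[N:5]1`, is a neutral five-membered ring. Its members run C8, N5, N4, C2, C7 and back to C8, and its one double bond lies between N5 and N4. C2 and C7 are now adjacent methylene groups, each with two hydrogens. C8 holds four different groups: N5, C7, the methyl group and the isopropyl group.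

How far have C2-C7 and N5-C8 come at the saddle point, and where does that stand among steps of this class?

Energies are electronic, at B3LYP-D3(BJ)/def2-SVP in the gas phase, counted from the complex of the two partners; how far a bond has come means the share made of its change in Wiberg bond order between the path's two ends. The barrier comes to 18.4 kcal/mol, the reaction energy to -30.1 kcal/mol. The saddle point has C2-C7 at 2.25 Å (bond order 0.36) and N5-C8 at 2.33 Å (bond order 0.26). 32%: so far, on the mean, the two forming bonds have come at the saddle point; over 657 steps of the class, computed alike, the median is 34%, and the middle eight tenths run from 27% to 39%: this step lies inside that span. Halved at the median of their reaction energies, -23.3 kcal/mol, these steps show a median of 32% at the saddle points of the more downhill half and of 37% in the other half: in this class the bonds have come less far at the saddle points of the more downhill steps; this step is of the more downhill half. Its class beside two others computed alike, in the order of their median reaction energies; each gives that median and the median of how far the bonds have come at the saddle points: a diimide reduction of an alkene, 222 steps: -71.4 kcal/mol, 21%; this step's class, 657 steps: -23.3 kcal/mol, 34%; an electrocyclic ring opening of a cyclobutenone to a vinylketene, 632 steps: -1.5 kcal/mol, 59%. Within 7 points of the median of this step's class: there lie eight of ten or more of its steps, and so much a next step of the class has to allow for; less far the more downhill that next step is. At the more reliable ωB97M-V/def2-TZVP the median reaction energy for this step's class would be about -31 kcal/mol in place of -23.3 kcal/mol.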